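In `C/[CH:8]=[CH:9]/[CH2:2][SiH2:1]c1ccc(C(F)(F)F)cc1>>C[C@H:8]([CH:9]=[CH2:2])[SiH2:1]c1ccc(C(F)(F)F)cc1`, one bond has to be made, Si1-C8, and one has to be broken, Si1-C2. The step drawn here, read from left to right, is a 1,3-silyl shift of an allylsilane. The reactant is built on a chain of four carbons: a methyl group, then C8, C9 and C2. C8 carries that methyl group and one hydrogen, C9 carries one hydrogen, and C2 is a methylene carbon with two hydrogens. C9 and C8 are joined by a double bond, drawn trans, with the methyl group and C2 on opposite sides of it. C2 and C9 are joined by a single bond. The silicon atom Si1 is bonded to C2 and bears two hydrogens and a phenyl ring. That ring carries a trifluoromethyl group para to silicon, on the carbon opposite the one bonded to Si1. The two hydrogens on silicon and the substituted ring appear unchanged on the right of the arrow. Silicon has a new carbon partner in the product: C2 gives it up, and C8, two bonds along the chain, takes it on. The two carbon-carbon bonds between those atoms change as well, as drawn: C2-C9 rises to a double bond, and C9-C8 drops to a single bond. In the product, C8 is a stereocentre as drawn, bearing Si1, the methyl group, one hydrogen and C9. C2 is now a methylene end, with a new terminal double bond to C9. On geometries from B3LYP-D3(BJ)/def2-SVP throughout: electronic energies in the gas phase, with barriers from the reactant at its lowest located minimum. +1.3 kcal/mol: by so much this step's barrier moves from M06-2X/def2-TZVP, 44.7 kcal/mol, to ωB97M-V/def2-TZVP, 46.0 kcal/mol. Its class, 34 steps computed alike, has a median of +1.5 kcal/mol for that change, with eight of ten from +1.1 kcal/mol to +1.9 kcal/mol: this step lies inside that span. In eight of ten or more of these steps the class's median, added to the barrier at M06-2X/def2-TZVP, gave the barrier at ωB97M-V/def2-TZVP to within 0.4 kcal/mol: on a next step of the class computed alike allow for that much. Tried on this step: 46.2 kcal/mol expected, 46.0 kcal/mol found at ωB97M-V/def2-TZVP: off by 0.2 kcal/mol, inside the allowance.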